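This case turns on what structures alone can offer. The forecaster could see the two molecules, the product and the bonds that change; it could see no number of the calculation, neither an energy nor a distance.

The reaction as drawn is `C[c:7]1oc(=O)[cH:5][cH:6][cH:3]1.CS[C:1]#[CH:2]>>CS[C:1]1=[CH:2][C@H:5]2C(=O)O[C@:7]1(C)[CH:3]=[CH:6]2`. As drawn, from left to right, this step is a Diels-Alder reaction of a 2-pyrone with an alkyne. Partner A is `C[c:7]1[cH:3][cH:6][cH:5]c(=O)o1`, which bears C3, C5, C6 and C7, and partner B is `[CH:2]#[C:1]SC`, which bears C1 and C2.

A six-membered ring in partner A holds the ring oxygen, the carbonyl carbon and the four carbons C5, C6, C3 and C7. C7 carries the methyl group and is bonded to the ring oxygen, whereas C5 is bonded to the carbonyl carbon. In partner B, C1 carries the methylthio group and C2 carries a hydrogen. Two bonds form, C5-C2 and C7-C1, and C6-C3 gains double-bond character, while C2-C1 drops from a triple to a double bond. The drawn product holds a new six-membered carbon ring, bridged by the ring oxygen and the carbonyl carbon.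

The forecaster reasoned that the two hydrogen-bearing carbons C5 and C2 would be a good electronic match (probably a mistaken premise, since both are nucleophilic ends, C5 of the diene and C2 of the alkyne) and would make the tight contact. On that premise it reasoned that the two substituted carbons C7 and C1 would feel a weaker electronic pull and would stay at a long contact. The forecaster argued that the pyrone ring would have to give up stabilisation and that the alkyne would have to bend. It judged that these costs and the entropic cost of bringing two molecules together would make the step slow. The forecaster reasoned that the bond lengths would lie between van der Waals contact and the final single bonds. It concluded that the transition state would be central.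

The calculation takes these questions one at a time. The path has a single stage, and its saddle point has a single imaginary frequency of 467i cm-1.

The contact between the two hydrogen-bearing carbons comes in with a C5-C2 distance of 2.12 Å at the transition state. The forecast of 2.15 Å for C5-C2 was 0.03 Å too long, which counts as a hit. Between the methyl-bearing C7 and the sulfur-bearing C1 the computed structure has a C7-C1 distance of 2.38 Å. The forecast of 2.60 Å for C7-C1 was 0.22 Å too long. For scale, the product end of the path has a C5-C2 distance of 1.53 Å at the product end of the path and a C7-C1 distance of 1.54 Å. Turning to the motion across the saddle point, of the stretching of the two forming bonds in the imaginary mode, C5-C2 makes up 56%.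

A measure beyond distance helps here: by bond order is meant the Wiberg bond order in the IAO basis, by charge the IAO charge, at B3LYP-D3(BJ)/def2-SVP. The optimised saddle point shows a C5-C2 bond order of 0.38 at the transition state and a C7-C1 bond order of 0.27. Within the ring of partner A, the same structure shows a C6-C3 bond order of 1.46, a C5-C6 bond order of 1.36 and a C3-C7 bond order of 1.37. The former triple bond of partner B stands with a C2-C1 bond order of 2.34. Expressed as progress, C5-C2 stands at 39% of its change in bond order, and C7-C1 stands at 28% of its change in bond order. Read for the pair, the two forming bonds have made 33% of their change in bond order on average, with a synchronicity of 0.84 at the transition state. The blind forecast that the transition state would be central does not hold: the transition state is early.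

The energies remain, and the frontier orbitals open that part of the discussion. Energies are given in free energy (harmonic, 1 M) at ωB97M-V/def2-TZVP//B3LYP-D3(BJ)/def2-SVP in the gas phase, unless something else is named, and a barrier is counted from the separated molecules. For partner A the calculation places the HOMO of partner A at -6.5 eV at B3LYP-D3(BJ)/def2-SVP and the LUMO of partner A at -1.7 eV at B3LYP-D3(BJ)/def2-SVP. For partner B it places the HOMO of partner B at -6.2 eV at B3LYP-D3(BJ)/def2-SVP and the LUMO of partner B at -0.1 eV at B3LYP-D3(BJ)/def2-SVP. The gap from the HOMO of partner A to the LUMO of partner B at B3LYP-D3(BJ)/def2-SVP, 6.3 eV, is larger than the gap from the HOMO of partner B to the LUMO of partner A at B3LYP-D3(BJ)/def2-SVP, 4.5 eV. Across the two molecules at the saddle point, partner A has given up 0.07 e of charge at the transition state, and partner B has taken up 0.07 e of charge at the transition state.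

The energy of the saddle point divides into three terms: the 17.4 kcal/mol of electronic energy to distort partner A, the 15.4 kcal/mol of electronic energy to distort partner B and the electronic interaction energy of -15.9 kcal/mol between them add up to the barrier of 16.9 kcal/mol in electronic energy above the separated molecules at B3LYP-D3(BJ)/def2-SVP in the gas phase. Across the whole step the calculation gives a -22.9 kcal/mol reaction energy in free energy (harmonic, 1 M) between the separate, relaxed molecules of the two sides at ωB97M-V/def2-TZVP//B3LYP-D3(BJ)/def2-SVP in the gas phase. The climb to the saddle point comes out as a 33.5 kcal/mol barrier in free energy (harmonic, 1 M) above the separated molecules at ωB97M-V/def2-TZVP//B3LYP-D3(BJ)/def2-SVP in the gas phase. The blind forecast of 30.0 kcal/mol for the barrier in free energy (harmonic, 1 M) above the separated molecules at ωB97M-V/def2-TZVP//B3LYP-D3(BJ)/def2-SVP in the gas phase was 3.5 kcal/mol too low.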